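What happens to the barrier of this azide and alkyne cycloaddition when the tert-butyl group on the alkyne is replaced by a dimethoxyboryl group?

Good question, and the drawings are the place to start. The tert-butyl member is `CS(=O)(=O)[N:9]=[N+:1]=[N-:3].CC(C)(C)[C:2]#[CH:8]>>CC(C)(C)[c:2]1[n:3][n:1][n:9](S(C)(=O)=O)[cH:8]1`, and the dimethoxyboryl member is `CS(=O)(=O)[N:9]=[N+:1]=[N-:3].COB(OC)[C:2]#[CH:8]>>COB(OC)[c:2]1[n:3][n:1][n:9](S(C)(=O)=O)[cH:8]1`. In both, N9 carries the methanesulfonyl group, N3 is the terminal nitrogen of the azide, and C8 is the alkyne carbon bearing hydrogen. Two bonds form: N9-C8 and N3-C2. The one change sits on C2, an atom that gains a bond. In one member boron is attached directly to C2, with two methoxy groups on that boron. In the other member, C2 carries the central carbon of the tert-butyl group.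

Let us hear what a forecaster would make of this before any calculation. The forecaster reasoned that the empty p orbital on boron would lower the empty orbital of the alkyne, but it mistook C2 for the carbon this would make electrophilic, which is in fact the far carbon, C8. It expected boron to take up the charge developing at C2, and it thought the boryl alkyne would bend easily. The forecaster judged that the tert-butyl group would offer no such help and would add repulsion against the azide beside the forming bond to N3. The forecaster concluded that the dimethoxyboryl alkyne would have the lower barrier, and it also guessed the size of the gap.

Here the level is ωB97M-V/def2-TZVP//B3LYP-D3(BJ)/def2-SVP in the gas phase, energies are told in electronic energy and a barrier is measured from the separated molecules, save where something else is named. The blind forecast that the dimethoxyboryl member would have the lower barrier holds: the barrier in electronic energy above the separated molecules at ωB97M-V/def2-TZVP//B3LYP-D3(BJ)/def2-SVP in the gas phase for the dimethoxyboryl member, 17.4 kcal/mol, is lower than that for the tert-butyl member, 19.7 kcal/mol. In the calculation, the barrier in electronic energy above the separated molecules at ωB97M-V/def2-TZVP//B3LYP-D3(BJ)/def2-SVP in the gas phase of the tert-butyl member lies 2.3 kcal/mol above that of the dimethoxyboryl member. The blind forecast of 3.0 kcal/mol for the gap by which the dimethoxyboryl member would lie below the other, both barriers taken in electronic energy above the separated molecules at ωB97M-V/def2-TZVP//B3LYP-D3(BJ)/def2-SVP in the gas phase, came out 0.7 kcal/mol too large, which counts as a hit.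

Now look at each transition state in turn. The varied group stands on C2. The bond to ask about next is N3-C2. The tert-butyl member has N3-C2 measuring 2.22 Å at the transition state of the tert-butyl member, and the dimethoxyboryl member has N3-C2 measuring 2.25 Å at the transition state of the dimethoxyboryl member.

The other forming bond is N9-C8, at the carbon bearing hydrogen. N9-C8 at the transition state of the dimethoxyboryl member, 2.08 Å, is shorter than that bond at the transition state of the tert-butyl member, 2.19 Å. Within the dimethoxyboryl member, N3-C2 at the transition state of the dimethoxyboryl member, 2.25 Å, is longer than N9-C8, 2.08 Å.

Turning to the next measure, bond orders are Wiberg bond orders in the IAO basis, at B3LYP-D3(BJ)/def2-SVP. At the transition state of the tert-butyl member, N9-C8 and N3-C2 are about equally far along, and at the transition state of the dimethoxyboryl member, N9-C8 and N3-C2 are about equally far along. Setting the members side by side, the two members are about the same in the share of its change in bond order that N9-C8 has made and the share of its change in bond order that N3-C2 has made, all at the transition state. As for the place of the saddle point along the path, the transition state is early in both members.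

Next, look at where the step ends, with the ring closed in both products. The reaction energy in electronic energy between the separate, relaxed molecules of the two sides at ωB97M-V/def2-TZVP//B3LYP-D3(BJ)/def2-SVP in the gas phase for the tert-butyl member, -67.1 kcal/mol, is lower than that for the dimethoxyboryl member, -63.6 kcal/mol.

A second pair of barriers comes from the method that made the geometries, and the barrier in electronic energy above the separated molecules at B3LYP-D3(BJ)/def2-SVP in the gas phase for the dimethoxyboryl member, 11.2 kcal/mol, is lower than that for the tert-butyl member, 13.6 kcal/mol.

One question remains for you to take away. How does the N9-C8 distance at the transition state go along with the barrier?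

In this pair the lower barrier in electronic energy above the separated molecules at ωB97M-V/def2-TZVP//B3LYP-D3(BJ)/def2-SVP in the gas phase goes with the shorter N9-C8 distance at the transition state.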